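What sits on the reacting atoms? In `FC(F)[C:9]#[N+:3][S-:1]`, a difluoromethyl group stands on C9, and C9 is triple-bonded to N3, which carries a formal positive charge; S1, bonded to N3, carries a formal negative charge. In `C[CH:2]=[O:6]`, acetaldehyde, the carbonyl carbon C2 bears a methyl group and a hydrogen and is double-bonded to O6. The product side is `C[C@@H:2]1[S:1][N:3]=[C:9](C(F)F)[O:6]1`.

As drawn, from left to right, this step is a 1,3-dipolar cycloaddition of a nitrile sulfide to a carbonyl group.

Which bonds are new on the product side? Two bonds form: C9-O6 and S1-C2. C9-N3 drops to a double bond, and O6-C2 drops to a single bond.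

What kind of molecule is the product? It is a neutral five-membered ring. C2 bears four different neighbours, the methyl group, a hydrogen, O6 and S1, and is drawn as a stereocentre of defined configuration.

All energies are electronic energies in the gas phase; both levels are run on one set of geometries, from B3LYP-D3(BJ)/def2-SVP; a reaction energy is the difference between the separate, relaxed molecules of the two sides.

The reaction energy of this step is -38.5 kcal/mol at B3LYP-D3(BJ)/def2-SVP, -36.3 kcal/mol at B3LYP-D3(BJ)/def2-TZVP: the reaction energy shifts by +2.2 kcal/mol.

Within the class, over 63 counted steps, the same change of level shifts the reaction energy by +2.9 kcal/mol in the median, by +2.2 kcal/mol to +3.5 kcal/mol in eight of ten; this step is among those counted and lies at the lower end of that span.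

Given a further step of the class, the class's rule gives its reaction energy at B3LYP-D3(BJ)/def2-TZVP as the one at B3LYP-D3(BJ)/def2-SVP plus 2.9 kcal/mol, give or take 0.7 kcal/mol, that span's farthest reach from its median; that margin is on the change of level alone.

On this step: -38.5 kcal/mol plus 2.9 kcal/mol gives -35.6 kcal/mol; the calculation at B3LYP-D3(BJ)/def2-TZVP has -36.3 kcal/mol, 0.7 kcal/mol away, inside the margin. B3LYP-D3(BJ)/def2-TZVP puts this step's reaction energy too high: on the same geometries ωB97M-V/def2-TZVP gives -47.2 kcal/mol.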